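`[H]/N=[CH:2]/[N:7]=[N:6]\[CH:4]=O`

Bonds to sort out. C4-C2 forms. C4-N6 breaks. C2-N7 breaks. I start from `[H]/N=[CH:2]/[N:7]=[N:6]\[CH:4]=O`. Here C2 carries the imine group and is bonded to N7. N7 is double-bonded to N6. N6 is bonded to C4, the carbon of the formyl group. So the two carbons are held apart by the two nitrogens.

What leaves? N6 and N7 go off as `N#N`. What stays? C2 and C4, now joined directly, in `[H]/N=[CH:2]/[CH:4]=O`. The imine group and the formyl group are untouched as drawn.

I write the whole step down: `[H]/N=[CH:2]/[N:7]=[N:6]\[CH:4]=O>>[H]/N=[CH:2]/[CH:4]=O.[N:6]#[N:7]`.

Which atoms take part at the saddle point? C2, N7, N6 and C4. The reacting atoms form a ring of four atoms there. I commit to that and go on.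

Now I need energies, and a convention for them. For what comes next, the level is B3LYP-D3(BJ)/def2-SVP in the gas phase and the energies are given in electronic energy, unless something else is named; a barrier is counted from the minimum at the reactant end of the path. The saddle point and the minima on both sides were optimised at that level. Every other level is a single point on those geometries.

What is open? How high is the barrier? How does the number differ among these levels for this one saddle point?

I take the dispersion term by itself: at B3LYP-D3(BJ)/def2-SVP, in electronic energy, the D3(BJ) dispersion term moves the barrier, counted from the minimum at the reactant end of the path, by 0.1 kcal/mol, which counts as about the same.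

Then the change of level: going from B3LYP-D3(BJ)/def2-SVP to M06-2X/def2-TZVP//B3LYP-D3(BJ)/def2-SVP, in electronic energy in the gas phase, moves the barrier, counted from the minimum at the reactant end of the path, by 0.1 kcal/mol, which counts as about the same.

Only now the barriers themselves, side by side: the barrier in electronic energy above the minimum at the reactant end of the path in the gas phase, always with the saddle point and the minima on both sides as optimised at B3LYP-D3(BJ)/def2-SVP, comes to 52.4 kcal/mol at B3LYP-D3(BJ)/def2-SVP, 52.5 kcal/mol at B3LYP/def2-SVP and 52.5 kcal/mol at M06-2X/def2-TZVP.

The other end of the path is still open. How much energy separates the two minima? At the geometry's own level the calculation gives a reaction energy of -50.0 kcal/mol in electronic energy between the minima at the two ends of the path at B3LYP-D3(BJ)/def2-SVP in the gas phase. With the dispersion term left out I get a reaction energy of -51.8 kcal/mol in electronic energy between the minima at the two ends of the path at B3LYP/def2-SVP//B3LYP-D3(BJ)/def2-SVP in the gas phase. The remaining single point yields a reaction energy of -56.6 kcal/mol in electronic energy between the minima at the two ends of the path at M06-2X/def2-TZVP//B3LYP-D3(BJ)/def2-SVP in the gas phase.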